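The bonds that have to be made, and the multiple bonds that have to give way, carry the atom labels of the step as drawn: `Cl[C:2]#[N+:7][O-:5].C[C:8](c1ncco1)=[O:3]>>C[C@:8]1(c2ncco2)[O:5][N:7]=[C:2](Cl)[O:3]1`. As drawn, from left to right, this step is a 1,3-dipolar cycloaddition of a nitrile oxide to a carbonyl group. The nitrile oxide `[O-:5][N+:7]#[C:2]Cl` has its reacting chain running C2, N7, O5, with chlorine on C2, a triple bond between C2 and N7, a formal positive charge on N7 and a formal negative charge on O5. The partner `C[C:8](=[O:3])c1ncco1` is a ketone: its carbonyl carbon C8 carries a methyl group and an oxazole ring, attached through the ring carbon that stands between the ring nitrogen and the ring oxygen, and its double bond runs to O3. Two bonds form: C2-O3 joins the carbon end of the nitrile oxide to the carbonyl oxygen, and O5-C8 joins its oxygen end to the carbonyl carbon. C2-N7 drops to a double bond, and O3-C8 drops to a single bond. The product `C[C@:8]1(c2ncco2)[O:5][N:7]=[C:2](Cl)[O:3]1` has a five-membered ring, running C8, O5, N7, C2, O3, and carries no formal charges. In it, C2 bears chlorine, O3 and a double bond to N7, while C8 bears O3 and O5 beside the methyl group and the oxazole ring, and is drawn as a stereocentre of one configuration. Barriers are heights above the separated molecules; a solvent model enters by single points alone, on the geometries optimised in the gas phase; one level serves throughout, B3LYP-D3(BJ)/def2-SVP, and the energies are electronic. In the gas phase this step's barrier is 6.8 kcal/mol; in a conductor-like polarizable continuum model of acetonitrile it is 9.9 kcal/mol; that makes a shift of +3.1 kcal/mol. Among the steps counted for the class, 72 in all, eight of ten shifts lie from +2.3 kcal/mol to +3.5 kcal/mol, around a median of +2.8 kcal/mol; this step is one of the counted; it lies within that span. Where a further step of this class comes in, the estimate of the barrier in the conductor-like model of acetonitrile is the value in the gas phase plus 2.8 kcal/mol; the margin that goes with the estimate is 0.7 kcal/mol (so far does the span reach from its median); the margin is on the shift alone, not on how true the continuum model is. Taking this step as the case, 6.8 kcal/mol plus 2.8 kcal/mol is 9.6 kcal/mol, and the calculation in the conductor-like model of acetonitrile has 9.9 kcal/mol, a distance of 0.3 kcal/mol, inside the margin; had nothing been added, 3.1 kcal/mol would lie between the two.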